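Two bonds concern us at the board in `C[S@:4](=O)[O:7][CH2:2][CH:1]=[CH2:5]>>C[S@@:4](=O)([CH2:5][CH:1]=[CH2:2])=[O:7]`: C5-S4 forms and C2-O7 breaks. The step drawn here, read from left to right, is a [2,3] rearrangement of an allyl sulfinate to an allyl sulfone. Let us read both sides with care, atom by atom. On the left, S4 carries the methyl group, a doubly bonded oxygen and O7, which gives it three neighbours. O7 is joined to C2, C2 is joined to C1, and C1 is doubly bonded to C5. On the right, S4 has four neighbours: the methyl group, the same doubly bonded oxygen, O7 and C5. The methyl group stays on S4 on both sides. The three carbons are attached to O7 by C2 on the left and to S4 by C5 on the right. Three further bonds have to change as drawn. C5-C1 drops to a single bond. C1-C2 rises to a double bond. O7-S4 rises to a double bond as well. At the transition state the reacting atoms form a ring of five atoms: S4, O7, C2, C1 and C5.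

We want to walk along this path, and our terms come in now. For the energies, the level is B3LYP-D3(BJ)/def2-SVP in the gas phase and the energies are given in electronic energy, unless something else is named; a barrier is counted from the minimum at the reactant end of the path. For the bonds, the bond orders are of Wiberg's kind, in the IAO basis and the charges are IAO charges.

We keep our eyes on C5-S4 and C2-O7: at 3% of the stretch of the path in which the bonds change the electronic energy at B3LYP-D3(BJ)/def2-SVP in the gas phase is 18.6 kcal/mol above the minimum at the reactant end of the path, with C5-S4 at 2.69 Å (bond order 0.04), C2-O7 at 1.55 Å (0.86).

Where does the transition state lie on the way? The transition state comes at 37% of the stretch of the path in which the bonds change. The climb to that point comes out as a barrier of 35.3 kcal/mol in electronic energy above the minimum at the reactant end of the path at B3LYP-D3(BJ)/def2-SVP in the gas phase. Beside it stands a barrier of 36.2 kcal/mol in electronic energy above the minimum at the reactant end of the path at ωB97M-V/def2-TZVP//B3LYP-D3(BJ)/def2-SVP in the gas phase. How far have the bond changes come there? Judged by how far the bond changes have come at the transition state, 47% on average (under 40% early, over 60% late), the transition state is central; the per cent of the stretch says where it lies on the way, which is another measure.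

Now we turn from the energy back to C5-S4 and C2-O7, the two bonds that we named at the outset. Which of the two has come further at the transition state? At the transition state, C5-S4 is less advanced than C2-O7. Do they change together or one after the other? Along the path C2-O7 changes before C5-S4. At what points of the path is each of them half changed? C2-O7 is half changed at 29% of the stretch of the path in which the bonds change, and C5-S4 is half changed at 55% of that stretch. The path has a single stage.

We look once more at the same two bonds, C5-S4 and C2-O7: at 76% of the stretch of the path in which the bonds change the electronic energy at B3LYP-D3(BJ)/def2-SVP in the gas phase is 23.8 kcal/mol above the minimum at the reactant end of the path, with C5-S4 at 2.18 Å (bond order 0.53), C2-O7 at 2.50 Å (0.07). At 76% of that stretch the path is not yet at its end: the energy there lies 20.4 kcal/mol above the minimum at the product end of the path. The calculation gives a 3.4 kcal/mol reaction energy in electronic energy between the minima at the two ends of the path at B3LYP-D3(BJ)/def2-SVP in the gas phase. A basis as small as def2-SVP describes oxidised sulfur poorly. This step's reaction energy is better taken from ωB97M-V/def2-TZVP, which on the same geometries gives -11.0 kcal/mol. In electronic energy the step is therefore downhill, not uphill.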